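Right, what do I have in front of me? I read the drawing: `CC(C)(C)[N+:2](=[CH2:8])[O-:9].c1csc([C:3]#[CH:7])c1>>CC(C)(C)[N:2]1[CH2:8][CH:7]=[C:3](c2cccs2)[O:9]1`. I go atom by atom. N2 carries the tert-butyl group and a formal positive charge. O9 sits on N2 and carries the formal negative charge. C8 is a methylene end, joined to N2 by a double bond. In the other partner, C3 carries the thiophene ring and C7 carries one hydrogen, and C3 and C7 share a triple bond. Now the right side. Two bonds form: C8-C7 and O9-C3. The product holds a ring of five atoms: N2, C8, C7, C3 and O9. C8-N2 drops to a single bond. C7-C3 is drawn triple on the left and double on the right. I have the bonds, and I can name the step.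

As drawn, from left to right, this step is a 1,3-dipolar cycloaddition of a nitrone to an alkyne.

Now my questions. How high is the barrier? From which starting point do I count it? How does the number move with the level of theory? What does a continuum medium do to it? Where does the step end?

I fix the convention now. Energies are given in electronic energy at ωB97M-V/def2-TZVP//B3LYP-D3(BJ)/def2-SVP in the gas phase and a barrier is counted from the separated molecules, unless something else is named. The calculation finds a barrier that comes to 13.3 kcal/mol in electronic energy above the separated molecules at ωB97M-V/def2-TZVP//B3LYP-D3(BJ)/def2-SVP in the gas phase.

I move the zero to the complex of the two partners. The same saddle point carries a barrier that comes to 19.5 kcal/mol in electronic energy above the complex of the two partners at ωB97M-V/def2-TZVP//B3LYP-D3(BJ)/def2-SVP in the gas phase. How far apart do the two zeros lie with the basis of the geometry optimisation? Counted from the complex of the two partners the barrier in electronic energy at B3LYP-D3(BJ)/def2-SVP in the gas phase is 8.5 kcal/mol higher than counted from the separated molecules. The depth of the complex is no sharp number here: in a double-zeta basis close partners borrow each other's basis functions, and that lowers both the complex and the transition state by a few kcal/mol against the separated molecules.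

I turn to the level of theory and keep the geometries untouched. The barrier in electronic energy above the separated molecules in the gas phase, always with the saddle point and the minima on both sides as optimised at B3LYP-D3(BJ)/def2-SVP, comes to 6.8 kcal/mol at B3LYP-D3(BJ)/def2-SVP, 10.4 kcal/mol at M06-2X/6-31G(d), 10.2 kcal/mol at ωB97X-D/def2-SVP, 14.3 kcal/mol at ωB97X-D/def2-TZVP and 13.3 kcal/mol at ωB97M-V/def2-TZVP. I take the shifts one by one. To begin with, in electronic energy in the gas phase, the change from B3LYP-D3(BJ)/def2-SVP to M06-2X/6-31G(d)//B3LYP-D3(BJ)/def2-SVP raises the barrier, counted from the separated molecules, by 3.6 kcal/mol. Next, in electronic energy in the gas phase, the change from B3LYP-D3(BJ)/def2-SVP to ωB97X-D/def2-SVP//B3LYP-D3(BJ)/def2-SVP raises the barrier, counted from the separated molecules, by 3.4 kcal/mol. Then, in electronic energy in the gas phase, the change from B3LYP-D3(BJ)/def2-SVP to ωB97X-D/def2-TZVP//B3LYP-D3(BJ)/def2-SVP raises the barrier, counted from the separated molecules, by 7.5 kcal/mol.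

The continuum models come now, two for each solvent. At B3LYP-D3(BJ)/def2-SVP, in electronic energy, a conductor-like polarizable continuum model of toluene in place of the gas phase raises the barrier, counted from the separated molecules, by 1.3 kcal/mol. Beside it, at B3LYP-D3(BJ)/def2-SVP, in electronic energy, the SMD (solvation model based on density) continuum model of toluene in place of the gas phase raises the barrier, counted from the separated molecules, by 1.1 kcal/mol. I go on to the other solvent. At B3LYP-D3(BJ)/def2-SVP, in electronic energy, a conductor-like polarizable continuum model of acetonitrile in place of the gas phase raises the barrier, counted from the separated molecules, by 2.3 kcal/mol. Beside that, at B3LYP-D3(BJ)/def2-SVP, in electronic energy, the SMD (solvation model based on density) continuum model of acetonitrile in place of the gas phase raises the barrier, counted from the separated molecules, by 1.4 kcal/mol.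

That leaves the ring at the end of the path. The step has a reaction energy that comes to -44.8 kcal/mol in electronic energy between the minima at the two ends of the path at ωB97M-V/def2-TZVP//B3LYP-D3(BJ)/def2-SVP in the gas phase. The step shows a reaction energy that comes to -41.3 kcal/mol in electronic energy between the minima at the two ends of the path at B3LYP-D3(BJ)/def2-SVP in the gas phase.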